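`C=C(c1ccc(C(F)(F)F)cc1)/[CH:8]=[CH:5]\[CH:7]=[CH:4]/[CH3:6]>>C=C(c1ccc(C(F)(F)F)cc1)[CH2:8]/[CH:5]=[CH:7]\[CH:4]=[CH2:6]`

`C=C(c1ccccc1Cl)/[CH:8]=[CH:5]\[CH:7]=[CH:4]/[CH3:6]>>C=C(c1ccccc1Cl)[CH2:8]/[CH:5]=[CH:7]\[CH:4]=[CH2:6]`

The two reactions drawn here belong to one class: read from left to right, each is a [1,5]-sigmatropic hydrogen shift.

The single change between the two structures lies on the aryl ring: the 4-(trifluoromethyl)phenyl member carries a trifluoromethyl group para to the ring carbon attached to the chain, and the 2-chlorophenyl member carries a chlorine atom ortho to that carbon. The rest of the two drawings is identical. Each reactant is a conjugated triene. A terminal methylene is doubly bonded to the carbon that bears the aryl ring, that carbon is bonded to C8, and the chain runs on through C5, C7 and C4 to the methyl carbon C6. The H6-C6 bond breaks and the H6-C8 bond forms, which carries H6 from one end of the five-carbon stretch to the other. C5-C8 drops to a single bond, and C4-C7 drops to a single bond. C7-C5 rises to a double bond, and C6-C4 rises to a double bond. The aryl ring stands on no atom that gains or loses a bond: its point of attachment is the unlabelled alkene carbon next to C8, and the changed group lies on the ring beyond that carbon. In each product, C8 holds two hydrogens and links the aryl-bearing alkene to a conjugated diene that ends in a terminal methylene at C6.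

The numbers compared are electronic energies in the gas phase; which barrier is the lower is said only for gaps over 1.0 kcal/mol; the geometries come from B3LYP-D3(BJ)/def2-SVP for both levels; for either member a barrier is the height above the reactant at its lowest located minimum.

The 4-(trifluoromethyl)phenyl member's barrier stands at 37.9 kcal/mol and the 2-chlorophenyl member's at 39.5 kcal/mol at B3LYP-D3(BJ)/def2-SVP, a gap of 1.6 kcal/mol with the 4-(trifluoromethyl)phenyl member as the lower.

The 4-(trifluoromethyl)phenyl member comes to a barrier of 39.3 kcal/mol at B3LYP-D3(BJ)/def2-TZVP, the 2-chlorophenyl member to one of 41.3 kcal/mol, a gap of 2.0 kcal/mol with the 4-(trifluoromethyl)phenyl member as the lower.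

The 4-(trifluoromethyl)phenyl member's barrier moves by +1.4 kcal/mol from B3LYP-D3(BJ)/def2-SVP to B3LYP-D3(BJ)/def2-TZVP, the 2-chlorophenyl member's by +1.8 kcal/mol; taken as the 2-chlorophenyl member's barrier less the 4-(trifluoromethyl)phenyl member's, the gap is +1.6 kcal/mol at B3LYP-D3(BJ)/def2-SVP and +2.0 kcal/mol at B3LYP-D3(BJ)/def2-TZVP, a move of 0.4 kcal/mol.

For the 146 pairs counted in this class, which 105 reactions make up, the sizes of the moves have these medians: 1.5 kcal/mol for a barrier, 0.2 kcal/mol for a gap; for eight of ten gaps the move is 0.4 kcal/mol or less; where the gap is called at B3LYP-D3(BJ)/def2-SVP, in 58 pairs, the order holds at B3LYP-D3(BJ)/def2-TZVP in 51, turns in none and is too close to call in 7; the count takes in this pair too.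

As for a further pair of this class, the gap at B3LYP-D3(BJ)/def2-TZVP is usually found within 0.4 kcal/mol of the gap at B3LYP-D3(BJ)/def2-SVP; against a gap's 0.2 kcal/mol, a barrier's own median move is 1.5 kcal/mol: twice as much or more; how true either level is lies outside these numbers.

This pair's own move of the gap, 0.4 kcal/mol, lies within the 0.4 kcal/mol that covers eight cases of ten; the 4-(trifluoromethyl)phenyl member has the lower barrier at B3LYP-D3(BJ)/def2-SVP and at B3LYP-D3(BJ)/def2-TZVP alike: the order holds.

How often such an estimate holds was counted on some computed cases of the class; for further cases it may hold less often.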